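Get a pencil and draw along with me, and start with what sits on the atoms that react. In `CC(C)(C)[N+:6](=[CH2:2])[O-:8]` you see N6 carrying a tert-butyl group, joined by a double bond to the methylene end C2 and by a single bond to O8, with a formal positive charge on N6 and a formal negative charge on O8. In `C[Se][CH:3]=[CH2:4]` the methylseleno group sits on C3, and C4 next to it is a methylene end with no other group on it. Here is the whole change as drawn: `CC(C)(C)[N+:6](=[CH2:2])[O-:8].C[Se][CH:3]=[CH2:4]>>C[Se][C@@H:3]1[O:8][N:6](C(C)(C)C)[CH2:2][CH2:4]1`. As drawn, from left to right, this step is a 1,3-dipolar cycloaddition of a nitrone to an alkene.

Now read the bonds off the drawing. C2-C4 forms and O8-C3 forms, so you have two new bonds. C2-N6 drops to a single bond, and so does C4-C3. The ring in the drawn product has five members: O8, N6, C2, C4 and C3. It holds one nitrogen and one oxygen, bonded to each other. The tert-butyl group stays on N6 and the methylseleno group stays on C3, so the selenium ends up on the ring carbon that is bonded to O8. In the product as drawn, neither N6 nor O8 carries a formal charge. That is everything the drawing can tell you, and the rest belongs to the calculation.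

Let us walk along the path. The setting, unless another is named: electronic energy, B3LYP-D3(BJ)/def2-SVP, the gas phase, with a barrier measured from the complex of the two partners. Charges are IAO charges and bond orders are Wiberg bond orders in the IAO basis. Keep your eye on C2 and C4, and on O8 and C3. The point at 2% of the stretch of the path in which the bonds change has an electronic energy at B3LYP-D3(BJ)/def2-SVP in the gas phase of 5.2 kcal/mol above the complex of the two partners, with 2.72 Å for C2-C4 (bond order 0.06), 2.63 Å for O8-C3 (0.06).

Where does the transition state lie? The transition state comes at 44% of the stretch of the path in which the bonds change. How high is the barrier? The calculation gives a barrier that comes to 14.2 kcal/mol in electronic energy above the complex of the two partners at B3LYP-D3(BJ)/def2-SVP in the gas phase. Beside it stands a barrier that comes to 16.8 kcal/mol in electronic energy above the complex of the two partners at ωB97M-V/def2-TZVP//B3LYP-D3(BJ)/def2-SVP in the gas phase. How far have the two forming bonds come at the transition state? At the transition state the two forming bonds stand, on average, at 39% of their change in bond order; under 40% counts as early and over 60% as late, so it is early; the per cent of the stretch measures something else, the place on the way. Along the path the bonds change in one stage.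

Now go back to C2 and C4, and to O8 and C3. The point at 98% of the stretch of the path in which the bonds change has an electronic energy at B3LYP-D3(BJ)/def2-SVP in the gas phase of 14.7 kcal/mol below the complex of the two partners, with 1.55 Å for C2-C4 (bond order 0.97), 1.53 Å for O8-C3 (0.89). At 98% of that stretch the path is not yet at its end: the energy there lies 7.9 kcal/mol above the minimum at the product end of the path. For the whole step you get a reaction energy that comes to -22.6 kcal/mol in electronic energy between the minima at the two ends of the path at B3LYP-D3(BJ)/def2-SVP in the gas phase.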